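`[cH:3]1[c:2](-[c:6]2[c:8]([F:10])ccc[cH:9]2)[c:5]([OH:1])cc2c1cc(c(o2)=O)C(=O)O`

The part that moves is the fluorophenyl ring, a six-membered aromatic ring joined by the single bond C6-C2 to a fused bicycle, and it swings about that bond. The molecule is drawn here: `[cH:3]1[c:2](-[c:6]2[c:8]([F:10])ccc[cH:9]2)[c:5]([OH:1])cc2c1cc(c(o2)=O)C(=O)O`. The motion is the passage of two joined aromatic rings through a common plane. The bicycle pairs a benzene ring with a six-membered lactone ring, and the carboxylic acid sits on the lactone ring, beside its carbonyl. The benzene ring of the bicycle carries the fluorophenyl ring at C2. Of the four atoms beside the axis, C8 bears a fluorine, C9 bears a hydrogen, C5 bears a hydroxy group and C3 bears a hydrogen. Both geometries and energies were produced by the neural network potential OrbMol v2. Going through the plane brings C8 past C3 and C9 past C5.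

The forecaster looked at the flat form, saw the fluorine and the hydroxy group lying on opposite sides, with F10 pressing on H3 and O1 pressing on H9, and judged that a pair of moderate contacts would cost less than one severe clash. Fluorine seemed small to the forecaster, its touch on a hydrogen only mildly repulsive, perhaps with a little electrostatic relief. The hydroxy oxygen was thought to behave the same way, provided its own hydrogen pointed away from the aryl ring, and its lone pair might even gain a little from the polarised H9. Conjugation between the rings, helped by the electron-poor pyranone and the donating hydroxy group, was taken to pay back a little of the cost at planarity. Each ortho substituent was then added as a modest charge on top of the plain biaryl cost. The forecaster also allowed the twisted start a weak attraction between the hydroxy hydrogen and the fluorine or the aryl face, which would deepen that minimum a little. On those grounds the forecaster committed to a low barrier and to a starting twist a little wider than that of plain biphenyl.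

Now for the calculation. The potential was fitted to ωB97M-V/def2-TZVPD. The twist about C6-C2 passes from about 55° through 0° at the top of the barrier to about 55°. The guess of 50° for the twist at the start was about 5° too narrow. Next come the two crossings. Where C8 passes C3, the nearest approach is F10···H3 at 1.94 Å, and where C9 passes C5, the nearest approach is H9···O1 at 1.99 Å. The geometry around the moving bond reads as follows. C6-C2 measures 1.50 Å at the top of the barrier, against 1.48 Å in the starting form and 1.48 Å in the final form. The angle C8-C6-C2 reads 124° at the top of the barrier, against 121° in the starting form and 121° in the final form, and the torsion C8-C6-C2-C5 is 180° at the top of the barrier. Then comes the energy. The measure is gas-phase electronic energy, from the starting form. The passage costs a barrier of 6.8 kcal/mol. The barrier rests on a single initial conformer. On the barrier the forecaster offered 4.0 kcal/mol, which is 2.8 kcal/mol too low. End minus start is 0.0 kcal/mol, too little to call one the lower. Keep one limit of this work in mind. The passage with C8 facing C5 was not computed.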